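Which bonds change in the step `C[C:1](C)=[N+:2](c1ccc(Br)cc1)[BH3-:7]>>C[CH:1](C)[N:2](c1ccc(Br)cc1)[BH2:7]`, how far has each come at the transition state, and how high is its barrier?

H7-C1 has to form and B7-H7 has to break. The step drawn here, read from left to right, is a hydride shift from boron to carbon in the Lewis adduct of a borane and an imine. The step starts from the Lewis adduct of the borane and the imine, and the B-N bond stays; the saddle point and the path are computed here for that adduct alone, in the gas phase.

The drawing gives the setting. On the left, C1 carries two methyl groups and is double-bonded to N2. N2 also bears a phenyl ring with a bromine para to the nitrogen, and it bears B7, which holds H7 and two other hydrogens. The formal charges are plus on N2 and minus on B7. On the right, C1 holds the former H7 beside its two methyl groups, C1-N2 drops to a single bond, and the formal charges are gone. B7 and C1 are both bonded to N2, so H7 moves between two neighbours of the same atom.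

That leaves several open questions. What do the two reacting bonds look like at the saddle point? The optimised structure has H7-C1 at 1.96 Å and B7-H7 at 1.26 Å at the transition state. The ends of the path give the scale: the reactant end has B7-H7 measuring 1.23 Å at the reactant end of the path, and the product end has H7-C1 measuring 1.10 Å at the product end of the path. What motion carries the atoms across? The saddle point has a single imaginary frequency of 304i cm-1, and H7-C1 makes up 99% of the stretching of the two forming and breaking bonds in the imaginary mode.

How far has each bond come in electronic terms? Here the charges are IAO charges and the bond orders are of Wiberg's kind, in the IAO basis, at B3LYP-D3(BJ)/def2-SVP. The saddle point has a bond order of 0.10 for H7-C1 at the transition state and a bond order of 0.81 for B7-H7. In terms of progress, H7-C1 stands at 8% of its change in bond order, and B7-H7 stands at 16% of its change in bond order. On average the two forming and breaking bonds stand at 12% of their change in bond order. What of the two bonds at N2? At the same point the calculation has a bond order of 1.37 for C1-N2 and a bond order of 0.70 for B7-N2.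

Where does this place the saddle point between the two ends? The saddle point is early. The path runs in two stages through a single transition state, with no minimum between them.

What happens to the charge on the two atoms that H7 joins or carries? The reactant end of the path has a charge of -0.04 e on H7 at the reactant end of the path and a charge of 0.23 e on C1. The saddle point then has a charge of 0.01 e on H7 at the transition state and a charge of 0.31 e on C1.

That leaves the energy, and its terms come here: unless something else is named, barriers are counted from the minimum at the reactant end of the path and given in electronic energy, in the gas phase, at ωB97M-V/def2-TZVP//B3LYP-D3(BJ)/def2-SVP. How high is the climb to the saddle point? The calculation gives a barrier of 25.3 kcal/mol above the minimum at the reactant end of the path, in electronic energy at ωB97M-V/def2-TZVP//B3LYP-D3(BJ)/def2-SVP in the gas phase. And where does the step end? It ends with a reaction energy of -24.7 kcal/mol between the minima at the two ends of the path, in electronic energy at ωB97M-V/def2-TZVP//B3LYP-D3(BJ)/def2-SVP in the gas phase.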